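`[H]/N=[C:6]1\[C-:7](O)[C@@H:4](C)[NH2+:5]1`

Notes to self, starting from the groups: C7 carries a hydroxyl and the formal minus charge, C4 a methyl and a hydrogen, N5 two hydrogens and the formal plus charge, and C6 an exocyclic imino group, as drawn in `[H]/N=[C:6]1\[C-:7](O)[C@@H:4](C)[NH2+:5]1>>[H]/N=[C:6](\[C:7](O)=[CH:4]\C)[NH2:5]`. The steps classed with this one are steps that start from one molecule, taken from a public data set and computed anew; they share one pattern of bonds with it: a carbon-nitrogen bond breaks and a carbon-carbon single bond becomes a double bond. The sorting looks at the changing bonds and at which of them share an atom, at nothing beyond in the molecule; the members hold up to 10 non-hydrogen atoms. The reactant is one four-membered ring, with C4, N5, C6 and C7 in that sequence round it. C4 is bonded to both charged atoms, N5 on one side and C7 on the other, and it is the one stereocentre drawn. C6 is the other atom bonded to both of them. Now the change: N5-C4 breaks, which opens the ring, and C7-C4 rises to a double bond. The product is an open chain with no formal charges. Its new double bond has the hydroxyl on C7 and the methyl and a hydrogen on C4, where the stereocentre is gone. N5 is now a neutral amino group on C6, next to the imino group. Geometries from B3LYP-D3(BJ)/def2-SVP; on them electronic energies in the gas phase, barriers from the minimum at the reactant end of the path. +0.2 kcal/mol: by so much this step's barrier moves from B3LYP/def2-SVP, 11.8 kcal/mol, to B3LYP-D3(BJ)/def2-SVP, 12.0 kcal/mol. In its class, 87 steps computed alike, the same change comes to +0.2 kcal/mol in the median and to between -0.1 kcal/mol and +0.5 kcal/mol in eight of ten: this step lies inside that span. In the median the class hardly moves, by +0.2 kcal/mol: what matters is the allowance; take the barrier at B3LYP/def2-SVP of a next step computed alike and add the median of its class; the barrier at B3LYP-D3(BJ)/def2-SVP should lie within 0.3 kcal/mol of that: in the class itself that held for eight of ten or more of the steps. This step itself: 11.8 kcal/mol at B3LYP/def2-SVP against 12.0 kcal/mol at B3LYP-D3(BJ)/def2-SVP, 0.2 kcal/mol apart; with the median added 12.0 kcal/mol, 0.0 kcal/mol apart: within the allowance. This step is one of the 87 steps counted.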